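The fluoro member is `F[C:7](=[CH2:5])[CH:9]=[O:8].C1[CH:6]=[CH:3]1>>F[C:7]1=[CH:9][O:8][C@@H:3]2C[C@@H:6]2[CH2:5]1`, and the ethyl member is `CC[C:7](=[CH2:5])[CH:9]=[O:8].C1[CH:6]=[CH:3]1>>CC[C:7]1=[CH:9][O:8][C@@H:3]2C[C@@H:6]2[CH2:5]1`.

Taken from left to right as drawn, each of the two reactions is a hetero-Diels-Alder reaction of a heterodiene with an alkene.

The single change between the two reactions is the group on C7: a fluorine atom in the fluoro member, an ethyl group in the ethyl member. The left-hand side of each member holds two molecules: an open-chain aldehyde, with a C5-C7 double bond and a C9-O8 double bond joined by the single bond C7-C9, and cyclopropene, with its ring double bond C6-C3. The right-hand side holds one molecule, in which a six-membered ring of C7, C9, O8, C3, C6 and C5 shares the C6-C3 bond with a three-membered ring. Two bonds form, C5-C6 and O8-C3. C7-C9 rises to a double bond, and C5-C7, C9-O8 and C6-C3 each drop to a single bond. On both sides the group sits on C7, an atom whose bonds change, next to C5, one end of the new bond C5-C6.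

The four numbers rest on the structures optimised in the gas phase; either member's reaction energy is a difference between the separate, relaxed molecules of the two sides: right-hand side less left-hand side; only the medium changes; the reaction energies stay electronic and at B3LYP-D3(BJ)/def2-SVP; lower means more negative or less positive, and a lower member is named only where the two differ by more than 1.0 kcal/mol. In the gas phase the fluoro member shows a reaction energy of -55.6 kcal/mol, the ethyl member one of -54.7 kcal/mol; neither is named as the lower, since 0.9 kcal/mol is too close to call. In a conductor-like polarizable continuum model of acetonitrile the reaction energy of the fluoro member is -54.0 kcal/mol and that of the ethyl member -52.0 kcal/mol; the two differ by 2.0 kcal/mol, with the fluoro member the lower. Subtracting the fluoro member's reaction energy from the ethyl member's gives the energy of a formal exchange: the ethyl member's reaction forwards, the fluoro member's backwards. Between the gas phase and the conductor-like model of acetonitrile the shifts in reaction energy are +1.6 kcal/mol for the fluoro member, +2.7 kcal/mol for the ethyl member; with its sign, the difference is +0.9 kcal/mol before and +2.0 kcal/mol after the change, 1.1 kcal/mol apart. In this class, where 112 pairs of 141 reactions are counted, by size, reaction energies shift by 2.4 kcal/mol in the median and differences change by 0.6 kcal/mol; eight in ten differences change by no more than 1.3 kcal/mol; ranking is possible in the gas phase for 76 pairs: in the conductor-like model of acetonitrile the ranking comes out the same in 73, opposite in none, too close to call in 3; the pairs counted for the class include this pair. If a further pair from the class is to be judged, carry the difference in the gas phase over unchanged; eight times out of ten the difference in the conductor-like model of acetonitrile lies within 1.3 kcal/mol of that; in 73 of the 76 ranked pairs the lower member stays the same; a difference changes by 0.6 kcal/mol in the median, a reaction energy on its own shifts by 2.4 kcal/mol: at least twice as much; the counts compare one setting with the other and give no verdict on the continuum model. This pair's own difference changes by 1.1 kcal/mol between the two settings, within the rule's 1.3 kcal/mol; and a ranking is possible in the conductor-like model of acetonitrile (the fluoro member lower) but not in the gas phase.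

How often such an estimate holds was counted on some computed cases of the class; for further cases it may hold less often.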